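Every bond and every stereocentre stay the same on both sides of this step, and the drawing serves for start and end alike.

`COc1ccc([C@@H]2C(C#N)=C(N)NC([S:8][C@H:9]3[C@H:4]([OH:5])[C@@H:3]([OH:12])[C@@H:6]([OH:7])[C@@H:2]([OH:1])[O:10]3)=C2C#N)cc1`

The moving part is C9-C4-C3-C6-C2-O10, the saturated ring closed by O10, with C9 and C2 flanking that oxygen.

What happens here is a tetrahydropyran ring leaving its chair. C9 carries S8, which links the ring to a dihydropyridine bearing two nitrile groups, an amino group and a methoxyphenyl group, while C4, C3, C6 and C2 each carry a hydroxyl group, through O5, O12, O7 and O1. The neural network potential OrbMol v2 provided energies and structures.

The forecaster saw a comfortable chair and reasoned that leaving it required a crest in which several ring torsions approached eclipsing, as in a plain oxane. The shorter carbon-oxygen bonds at O10 were taken to stiffen the torsions there, while eclipsing about that atom seemed cheaper, as it carries no hydrogens. In the gas phase the hydroxyls on C4, C3, C6 and C2 were read as a chain of weak hydrogen bonds, which the crest had to stretch, and the reorganising hydrogens, H7 among them, added a little to the cost. Against that, the forecaster counted the relief as the axial O7 splayed outward and the new contacts between hydroxyls that the twist-boat might allow. The large dihydropyridine unit on S8 sat out on a flexible link and was judged able to swing away, adding little, and the preferences at C2 and C9 were thought to weaken only a little at the crest. The forecaster therefore committed to a barrier slightly above that of the plain ring.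

The potential mimics ωB97M-V/def2-TZVPD. The calculated path begins at a single chair of the ring. The chair is the one in which S8 on C9 is equatorial, O5 on C4 is equatorial, O12 on C3 is equatorial, O7 on C6 is axial and O1 on C2 is equatorial. The path starts from this chair, which need not be the lower one. A chair lies at the start and a twist-boat at the end, and a turn about C6-O7 comes with the motion. The total pucker of the ring moves from 0.57 Å through 0.53 Å in the transition state to 0.75 Å. The zero is the first minimum, with gas-phase electronic energy. The path opens with a climb of 6.3 kcal/mol to the saddle point. One initial conformer underlies the barrier. The guess for the barrier, 10.5 kcal/mol, came out 4.2 kcal/mol too high. The end lies at 0.5 kcal/mol against the start, which counts as level. This is the first leg of a ring inversion; the way on to the other chair was not computed.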